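`Clc1ccccc1[C:9]#[N+:6][O-:3].C[C:5](C)=[CH2:7]`

Two bonds have to be made here: C9-C5 forms and O3-C7 forms. None is marked as breaking. The partners are `Clc1ccccc1[C:9]#[N+:6][O-:3]`, where C9 carries the chlorophenyl ring and is tied through N6 to the negatively charged O3, and `C[C:5](C)=[CH2:7]`, where C5 bears both methyl groups and C7 is the methylene end. In the drawn product `C[C:5]1(C)[C:9](c2ccccc2Cl)=[N:6][O:3][CH2:7]1`, C9-N6 drops to a double bond and C5-C7 drops to a single bond. So the carbon end of one partner meets the dimethyl carbon of the alkene, and the oxygen end meets the methylene carbon. At the saddle point the reacting atoms C9, N6, O3, C7 and C5 form a ring of five atoms.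

What does a synthetic chemist want to know from this? How high is the barrier, and how does that number depend on the level chosen to evaluate it? The saddle point and the minima on both sides were optimised once, and each other level is a single point on those structures. As for conventions, the level is B3LYP-D3(BJ)/def2-SVP in the gas phase and the energies are given in electronic energy, unless something else is named; a barrier is counted from the separated molecules.

The shifts come before the barriers. Keeping to the same family of method, in electronic energy in the gas phase, the change from B3LYP-D3(BJ)/def2-SVP to B3LYP/6-31G(d)//B3LYP-D3(BJ)/def2-SVP raises the barrier, counted from the separated molecules, by 8.2 kcal/mol. The dispersion term can be looked at by itself: at B3LYP-D3(BJ)/def2-SVP, in electronic energy, the D3(BJ) dispersion term lowers the barrier, counted from the separated molecules, by 9.9 kcal/mol. Turning to the next level, in electronic energy in the gas phase, the change from B3LYP-D3(BJ)/def2-SVP to PBE0-D3(BJ)/def2-SVP//B3LYP-D3(BJ)/def2-SVP moves the barrier, counted from the separated molecules, by 0.5 kcal/mol, which counts as about the same. With the triple-zeta levels, in electronic energy in the gas phase, the change from B3LYP-D3(BJ)/def2-SVP to M06-2X/def2-TZVP//B3LYP-D3(BJ)/def2-SVP raises the barrier, counted from the separated molecules, by 8.0 kcal/mol. Finally, in electronic energy in the gas phase, the change from B3LYP-D3(BJ)/def2-SVP to ωB97X-D/def2-TZVP//B3LYP-D3(BJ)/def2-SVP raises the barrier, counted from the separated molecules, by 6.8 kcal/mol.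

Now the barriers themselves. For this cycloaddition the barrier in electronic energy above the separated molecules in the gas phase, always with the saddle point and the minima on both sides as optimised at B3LYP-D3(BJ)/def2-SVP, comes to 12.7 kcal/mol at B3LYP-D3(BJ)/def2-SVP, 20.9 kcal/mol at B3LYP/6-31G(d), 22.6 kcal/mol at B3LYP/def2-SVP, 20.7 kcal/mol at M06-2X/def2-TZVP, 13.2 kcal/mol at PBE0-D3(BJ)/def2-SVP and 19.5 kcal/mol at ωB97X-D/def2-TZVP.

How does the other side of the step look? At the geometry's own level the ring closure comes with a -37.1 kcal/mol reaction energy in electronic energy between the separate, relaxed molecules of the two sides at B3LYP-D3(BJ)/def2-SVP in the gas phase. The next entry is a -31.1 kcal/mol reaction energy in electronic energy between the separate, relaxed molecules of the two sides at B3LYP/6-31G(d)//B3LYP-D3(BJ)/def2-SVP in the gas phase. Leaving the dispersion term out yields a -27.6 kcal/mol reaction energy in electronic energy between the separate, relaxed molecules of the two sides at B3LYP/def2-SVP//B3LYP-D3(BJ)/def2-SVP in the gas phase. Then comes a -43.4 kcal/mol reaction energy in electronic energy between the separate, relaxed molecules of the two sides at PBE0-D3(BJ)/def2-SVP//B3LYP-D3(BJ)/def2-SVP in the gas phase. The calculation also has a -40.8 kcal/mol reaction energy in electronic energy between the separate, relaxed molecules of the two sides at M06-2X/def2-TZVP//B3LYP-D3(BJ)/def2-SVP in the gas phase. The series closes with a -40.4 kcal/mol reaction energy in electronic energy between the separate, relaxed molecules of the two sides at ωB97X-D/def2-TZVP//B3LYP-D3(BJ)/def2-SVP in the gas phase.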